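What is the barrier of the reaction `c1cc(/C=C/C(c2[c:1]([O-:5])c(c3occc3c2OC)CC=C)=O)ccc1.[CH3:2][Br:7]>>c1cc(ccc1)/C=C/C(c1[c:1](c(CC=C)c2occc2c1OC)[O:5][CH3:2])=O.[Br-:7]`, and how long are its two changing bonds at the saddle point?

The forecaster could see the structures, the bonds that change, the level, the medium and what was asked. It could see no number of the calculation. What happens here is an SN2 attack on an alkyl halide by an aryloxide. As drawn, the negatively charged oxygen O5 is bonded to the ring carbon C1 of the substrate, and the methyl carbon C2 carries Br7. O5-C2 forms and C2-Br7 breaks, so C1 bears a methoxy group in the product, beside bromide.

The forecaster pictured O5 attacking C2 from the side opposite bromine. It reasoned that the charge on O5 was spread through the ring and into the ortho enone carbonyl. It thought the fused furan would add further delocalization. The forecaster concluded that this oxide should be much less reactive than a simple alkoxide. The electronic saddle point was expected to lie above the separated partners. The forecaster argued that bringing two molecules together would carry a further cost in free energy. That cost was expected to come on top of the electronic height.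

On the geometry, the forecaster reasoned that bromide would be a good leaving group. It thought the stabilized oxide would gain only moderately from the reaction. It expected C2-Br7 to be stretched past its normal length at the saddle point. It expected O5-C2 to lie beyond its final length there.

The origin of both energies and geometries is the neural network potential OrbMol v2. Barriers count from the separate molecules, as gas-phase free energy (Grimme's treatment of low modes, 298 K, 1 atm), if nothing else is said. The step as a whole has a reaction energy that comes to -0.5 kcal/mol between the isolated, relaxed molecules of the two sides. The computation yields a 16.1 kcal/mol barrier. The blind forecast of 15.0 kcal/mol for the barrier lay 1.1 kcal/mol too low. A single starting conformer underlies the barrier.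

Now the transition state itself. Bond orders (Wiberg) and charges stem from GFN2-xTB. The computed structure has O5-C2 with a bond order of 0.34 in the transition state, C2-Br7 with a bond order of 0.55 and C1-O5 with a bond order of 1.30.

The bond that breaks comes next. The optimised structures have a C2-Br7 distance of 1.96 Å at the reactant end and C2-Br7 measuring 2.38 Å at the saddle. The forecast of 2.35 Å for C2-Br7 turned out 0.03 Å too short.

The bond that forms is the remaining question. In the calculation the two structures show an O5-C2 distance of 1.43 Å in the path's last minimum and O5-C2 measuring 2.01 Å in the transition state. The forecast of 1.98 Å for O5-C2 was 0.03 Å too short. The potential stands in for ωB97M-V/def2-TZVPD.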